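`C/[CH:7]=[C:1](\O)[CH:6]=O`

Which bonds have to be made and broken among C1, C6, C7 and H6 in `C/[CH:7]=[C:1](\O)[CH:6]=O>>C[C@@H:7]1[C:6](=O)[C@@H:1]1O`? The steps of one class all share one pattern of changing bonds between the same elements; in this step a carbon-carbon bond forms, a carbon-hydrogen bond forms, a carbon-hydrogen bond breaks and a carbon-carbon double bond becomes a single bond; the members are steps that start from one molecule, taken from a public data set and computed anew. For the class it counts which bonds change and which of them share an atom, nothing else in the molecule; no member has more than 9 non-hydrogen atoms.

What molecule do you begin with? It is a chain of four carbons, an enol and an aldehyde in one structure. C7 and C1 share the double bond. C7 carries a methyl group and one hydrogen. C1 carries a hydroxyl group and is joined to C6. C6 is the aldehyde carbon, with its doubly bonded oxygen and H6. Where does H6 end up? The C6-H6 bond breaks and the C1-H6 bond forms. And what becomes of C7? A new C6-C7 bond forms, and C1-C7 drops to a single bond. At the saddle point the reacting atoms form a ring of four atoms. What do you get? The product is a cyclopropanone, an isomer of the reactant: C1, C6 and C7 now make a three-membered ring, with C6 as its carbonyl carbon and H6 beside the hydroxyl group on C1. The drawing gives C1 and C7 each a defined configuration.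

B3LYP-D3(BJ)/def2-SVP, gas phase, for energies, geometries and harmonic frequencies alike; in this class one molecule passes through the saddle point, and both barriers count from the minimum at the reactant end of the path. Vibrations keep half a quantum each even at absolute zero: the zero-point energy; its change on the way to the saddle point goes into the barrier. In electronic energy the barrier is 92.4 kcal/mol, with zero-point energy 89.0 kcal/mol: this step's correction comes to -3.4 kcal/mol. 53 steps of the class are counted: their median correction is -3.5 kcal/mol, and four of five run from -4.1 kcal/mol to -2.7 kcal/mol; this step's correction lies inside that range. The rule to carry over: electronic barrier less 3.5 kcal/mol gives the barrier with zero-point energy, within 0.8 kcal/mol for at least four in five counted steps. Here: 88.9 kcal/mol with the median correction, 89.0 kcal/mol by the calculation: 0.1 kcal/mol apart, inside the margin.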